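I look at the drawing first: `CO[C:7]([CH:2]=[CH2:4])=[CH2:6].O=[N+]([O-])/[CH:5]=[CH:1]/C(F)(F)F>>CO[C:7]1=[CH:2][CH2:4][C@H:1](C(F)(F)F)[C@@H:5]([N+](=O)[O-])[CH2:6]1`. C7 carries a methoxy group and is bonded to C2 and C6. C2 is joined to C4, the other end of the chain. C5 carries the nitro group. C1 carries the trifluoromethyl group. C1 and C5 share a double bond.

The step drawn here, read from left to right, is a Diels-Alder reaction.

What changes? C4-C1 forms. C6-C5 forms. C2-C7 rises to a double bond. C4-C2 drops to a single bond. C7-C6 drops to a single bond. C1-C5 drops to a single bond. I count six atoms in the product ring.

What would the structures promise? The forecaster reasoned that the methoxy group would make the diene electron-rich. It reasoned that the nitro and trifluoromethyl groups would make the other partner extremely electron-poor. The forecaster mistook C4 for the most nucleophilic end, which in this diene is C6, and expected C1 to be the most electrophilic site. From that premise, the forecaster argued that a polar match of this kind should ease the climb. For the whole step, it reasoned that two pi bonds becoming two sigma bonds should release energy. It expected the nitro group's lost conjugation with the alkene to give some of that back.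

Now I commit to a number. The level is ωB97M-V/def2-TZVP//B3LYP-D3(BJ)/def2-SVP in the gas phase, the energies are given in electronic energy and a barrier is counted from the separated molecules, unless something else is named. The calculation gives a barrier that comes to 12.3 kcal/mol above the separated molecules, in electronic energy at ωB97M-V/def2-TZVP//B3LYP-D3(BJ)/def2-SVP in the gas phase. As for that climb, the blind forecast of 9.0 kcal/mol for the barrier in electronic energy above the separated molecules at ωB97M-V/def2-TZVP//B3LYP-D3(BJ)/def2-SVP in the gas phase came out 3.3 kcal/mol too low.

Where does the count start? Two partners offer two candidates: the molecules apart and the complex they form. I move the zero to the complex. That move brings a barrier that comes to 16.4 kcal/mol above the complex of the two partners, in electronic energy at ωB97M-V/def2-TZVP//B3LYP-D3(BJ)/def2-SVP in the gas phase. I check the distance between the two zeros where the geometries were optimised. Counted from the complex of the two partners the barrier in electronic energy at B3LYP-D3(BJ)/def2-SVP in the gas phase is 7.4 kcal/mol higher than counted from the separated molecules. One caution: in a basis of this size each partner borrows the other's basis functions once the two are close, which lowers the complex and the transition state by a few kcal/mol against the separated molecules (basis-set superposition).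

Next I keep the structures and change the method. One set of structures, the saddle point and the minima on both sides as optimised at B3LYP-D3(BJ)/def2-SVP, gives a barrier in electronic energy above the separated molecules in the gas phase of 3.5 kcal/mol at B3LYP-D3(BJ)/def2-SVP, 14.5 kcal/mol at B3LYP/6-31G(d), 7.8 kcal/mol at M06-2X/6-311+G(d,p), 7.3 kcal/mol at PBE0-D3(BJ)/def2-TZVP and 12.3 kcal/mol at ωB97M-V/def2-TZVP. I take each step away from the geometry's own method in turn. From B3LYP-D3(BJ)/def2-SVP to B3LYP/6-31G(d)//B3LYP-D3(BJ)/def2-SVP the barrier, counted from the separated molecules, rises by 11.0 kcal/mol; both barriers are in electronic energy in the gas phase. Then from B3LYP-D3(BJ)/def2-SVP to M06-2X/6-311+G(d,p)//B3LYP-D3(BJ)/def2-SVP the barrier, counted from the separated molecules, rises by 4.3 kcal/mol; both barriers are in electronic energy in the gas phase. Last, from B3LYP-D3(BJ)/def2-SVP to PBE0-D3(BJ)/def2-TZVP//B3LYP-D3(BJ)/def2-SVP the barrier, counted from the separated molecules, rises by 3.8 kcal/mol; both barriers are in electronic energy in the gas phase.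

Where does the step lead? I start with the two sides apart. The calculation reports a reaction energy of -55.0 kcal/mol between the separate, relaxed molecules of the two sides, in electronic energy at ωB97M-V/def2-TZVP//B3LYP-D3(BJ)/def2-SVP in the gas phase. The blind forecast of -36.0 kcal/mol for the reaction energy in electronic energy between the separate, relaxed molecules of the two sides at ωB97M-V/def2-TZVP//B3LYP-D3(BJ)/def2-SVP in the gas phase came out 19.0 kcal/mol too high. I also note a reaction energy of -46.6 kcal/mol between the minima at the two ends of the path, in electronic energy at ωB97M-V/def2-TZVP//B3LYP-D3(BJ)/def2-SVP in the gas phase.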